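Notes to self on this step. The forecaster saw the structures, the bonds that change, the level, the medium and what was asked; it saw no number of the calculation. The step as drawn: `n1n2c(N3CCCCCC3)c([c:6](nc2nc1)[Cl:1])-c1c(cc(C#N)cc1F)F.C[S-:3]>>c1(c(F)cc(cc1F)C#N)-c1[c:6](nc2n(c1N1CCCCCC1)ncn2)[S:3]C.[Cl-:1]`. The step is an attack of an anion on a halogen-bearing aromatic carbon. The substrate carries Cl1 on C6 and the methanethiolate brings S3; C6-S3 forms and C6-Cl1 breaks.

The forecaster reasoned that C6 sits next to a ring nitrogen and that the fused triazole draws density from the ring, so it judged this carbon strongly electrophilic. It expected the aryl ring with its two fluorines and its cyano group to withdraw charge inductively. It expected the azepane amino group to donate into the ring, and it thought twisting would blunt that donation. It reasoned that sulfur is a soft, polarisable nucleophile and that chloride is a good leaving group. It expected one concerted displacement and no deep adduct. It thought the anion would be well stabilised before attack, so the barrier would have to pay for localising the charge and disturbing the aromatic ring. It expected the activation of the ring to ease that cost. The forecaster pictured C6-Cl1 stretched at the transition state. It expected C6-S3 to be longer there than in the product.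

Now the calculation. Gas-phase free energy (Grimme's treatment of low modes, 298 K, 1 atm) is meant, counted from the partners' complex, unless noted. The structures and energies were computed with the neural network potential OrbMol v2.

How high is the step? The calculation returns a 4.2 kcal/mol barrier. The blind forecast of 10.0 kcal/mol for the barrier was 5.8 kcal/mol too high. The whole step comes with a reaction energy of -30.5 kcal/mol between the path's two minima, the products lying together as one complex. The barrier belongs to one starting conformer.

Next, the charges and the bonds. GFN2-xTB supplied the Wiberg bond orders and the charges. The substrate has taken up charge at the saddle point, and the methanethiolate has given up charge at the saddle point.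

On the sulfur side, the product has a C6-S3 distance of 1.77 Å at the end of the path. The saddle point has C6-S3 of length 2.84 Å at the transition state. The guess of 2.20 Å for C6-S3 lay 0.64 Å too short. That geometry carries a C6-S3 bond order of 0.17.

On the chlorine side, the reactant has a C6-Cl1 separation of 1.75 Å at the start of the path. The saddle point carries a C6-Cl1 bond order of 0.97 at the saddle point and a C6-Cl1 distance of 1.74 Å in the transition structure. The guess of 2.05 Å for C6-Cl1 was 0.31 Å too long. The potential imitates ωB97M-V with def2-TZVPD. To match DFT on like steps, the energy of the saddle point was lowered by three tenths of a kcal/mol.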